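A: How far can the median of a class stand in for one of its members? I have a case to try that on.

B: Draw it before we talk energies.

A: The reactant is `C[C@H]1CN1CC#N`, with labels `C[C@@H]1[N:6]([CH2:9]C#N)[CH2:7]1`. It holds a three-membered ring of two carbons and the nitrogen N6. One ring carbon bears a methyl group, the other is C7 and carries H7. Outside the ring, N6 is bonded to C9, which carries H9 and the cyano group.

B: And the products?

A: They are `C[C@H]1[CH:7]=[N+:6]1[CH-:9]C#N` and `[H][H]`. In the drawing N6 is positive, C9 is negative, and C7-N6 rises to a double bond.

B: Then the bonds can be counted off. C9-H9 breaks, C7-H7 breaks, and H7-H9 forms. That is two bonds broken and one made.

A: Yes. The reacting atoms H9, C9, N6, C7 and H7 form a ring of five atoms at the transition state.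

B: Before a number comes, fix the convention.

A: Here energies are given in electronic energy at ωB97M-V/def2-TZVP//B3LYP-D3(BJ)/def2-SVP in the gas phase, unless something else is named, and a barrier is counted from the minimum at the reactant end of the path.

B: How high is the climb for this molecule itself?

A: The calculation finds an 87.6 kcal/mol barrier in electronic energy above the minimum at the reactant end of the path at ωB97M-V/def2-TZVP//B3LYP-D3(BJ)/def2-SVP in the gas phase.

B: And where does the path end?

A: The far side comes out with a reaction energy of 71.2 kcal/mol in electronic energy between the minima at the two ends of the path at ωB97M-V/def2-TZVP//B3LYP-D3(BJ)/def2-SVP in the gas phase.

B: Now the class. What makes it one, and over what is it counted?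

A: I have both written down.

What makes these reactions one class: H7-H9 forms, C9-H9 and C7-H7 break, and N6-C9 and C7-N6 change their bond order; one reactant molecule; the data set of Grambow, Pattanaik and Green, computed anew at B3LYP-D3(BJ)/def2-SVP. Nothing else is shared by rule.

The numbers of the class are counted over 35 of the reactions of this class from the data set of Grambow, Pattanaik and Green that we have computed anew, each with a path of our own that joins its two ends.

B: What is the anchor, then?

A: The card has a median barrier of the class of 89.1 kcal/mol in electronic energy above the minimum at the reactant end of the path. Near its upper end stands a 90th-percentile barrier of the class of 92.9 kcal/mol.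

B: What does the card say for our molecule when that molecule is left out of the count?

A: For the barrier, the class card's estimate of 89.1 kcal/mol for the barrier in electronic energy above the minimum at the reactant end of the path at ωB97M-V/def2-TZVP//B3LYP-D3(BJ)/def2-SVP in the gas phase, made without this reaction, came out 1.5 kcal/mol too high.

B: What does the card's own count of its errors give?

A: That count yields a mean absolute error of 5.1 kcal/mol for the card's own estimate of the barrier in electronic energy (the median of the other members), each member left out in turn.

B: On to the geometry. What lengths does the saddle point of our case have?

A: The optimised structure shows H7-H9 at 0.90 Å and C9-H9 at 1.89 Å and C7-H7 at 1.67 Å at the transition state.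

B: How do the two breaking bonds compare?

A: By length, C9-H9 at the transition state, 1.89 Å, is longer than C7-H7, 1.67 Å.

B: Does the card place the new bond?

A: For that bond, the class card's estimate of 0.90 Å for H7-H9 at the transition state, made without this reaction, came out exactly right.

B: And the two that break?

A: On the side of the cyano group, the class card's estimate of 1.88 Å for C9-H9 at the transition state, made without this reaction, came out 0.01 Å too short. On the ring side, the class card's estimate of 1.72 Å for C7-H7 at the transition state, made without this reaction, came out 0.05 Å too long.

B: Over what range does that ring-side length run in the class?

A: The span goes from a 10th-percentile C7-H7 length of 1.67 Å at the transition states of the class to a 90th-percentile C7-H7 length of 1.84 Å.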